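Bonds to make and break in `C[C@H:9]1C[C@H:4]1[CH2:2][CH:7]=O>>C[C@@H:9](C[CH:4]=[CH2:2])[CH:7]=O`: C9-C7 forms, C9-C4 and C2-C7 break, and C4-C2 rises to a double bond. A class here gathers steps in which the same bonds change; in this step a carbon-carbon bond forms, two carbon-carbon bonds break and a carbon-carbon single bond becomes a double bond; its fellow members are steps that start from one molecule, from two public data sets, recomputed here. Membership goes by the changing bonds and by which of them share an atom, not by what else the molecule bears; the largest member has 10 non-hydrogen atoms. The reactant is a neutral aldehyde built on a three-membered carbon ring. That ring holds C9, C4 and one unlabelled methylene carbon. C9 bears a methyl group and one hydrogen; C4 bears one hydrogen and the side chain. The chain runs from C4 through C2, a methylene carbon, to C7, the aldehyde carbon, which carries the oxygen and one hydrogen. C9 and C4 are both stereocentres as drawn. At the saddle point C9, C4, C2 and C7 form a ring of four atoms. The product is an open-chain aldehyde. C9 now bears the aldehyde carbon C7 beside its methyl group, its hydrogen and the former ring methylene, and it is the one stereocentre left. C4 and C2 make up a terminal alkene, with C2 as the methylene end and C4 bearing one hydrogen and the former ring methylene. In this class one molecule passes through the saddle point; level, geometries and harmonic frequencies: B3LYP-D3(BJ)/def2-SVP, gas phase; both barriers count from the minimum at the reactant end of the path. A barrier with zero-point energy is the electronic barrier plus the change in the energy that vibrations retain at absolute zero. This step's barrier: 67.5 kcal/mol in electronic energy, 65.8 kcal/mol with zero-point energy; the correction is -1.7 kcal/mol. Over 406 counted steps of the class: a median correction of -2.8 kcal/mol, -3.8 kcal/mol to -2.0 kcal/mol for four in five; this step's correction lies over that range. The rule to carry over: electronic barrier less 2.8 kcal/mol gives the barrier with zero-point energy, within 1.0 kcal/mol for at least four in five counted steps. Applied here the rule yields 64.7 kcal/mol, the calculation 65.8 kcal/mol; that leaves 1.1 kcal/mol, which is outside the margin.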